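`N#C[c:1]1[cH:4][cH:2]o[cH:7]1.C1CC1[CH:3]=[O:8]`

I start where the forecaster started. It reasoned that a five-membered oxygen ring would be a reluctant diene. It thought that a carbonyl group would be a poor partner for a thermal, uncatalysed ring closure. The forecaster argued that the cyano group on C1 would pull electron density out of the diene. It reasoned that the cyclopropyl group on C3 would make the aldehyde carbon slightly less electrophilic. The product was expected to lie above the starting molecules in energy. From all this the forecaster concluded that the barrier would be high, and that the transition state would be late.

Then the lengths. The forecaster reasoned that C2, the ring carbon farther from the cyano group, would be the more nucleophilic end. It expected C2 to attack C3, and it expected that contact to be the tighter of the two. The forecaster judged that C7, next to the cyano-bearing carbon, would be less nucleophilic. It thought that O8 would be only weakly electrophilic toward C7, so the C7-O8 distance was expected to stay somewhat longer.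

Now I go through it myself, structure by structure. I fix the names: partner A is `N#C[c:1]1[cH:4][cH:2]o[cH:7]1`, which bears C1, C2, C4 and C7, and partner B is `[O:8]=[CH:3]C1CC1`, which bears C3 and O8. In the ring of partner A, C2 and C7 both flank the ring oxygen. C4 sits next to C2. C1 sits next to C7 and carries the cyano group. In partner B, C3 carries the cyclopropyl ring and is doubly bonded to O8.

What must happen is plain from the drawing. C2-C3 forms. C7-O8 forms. C2-C4 drops to a single bond. C1-C7 drops to a single bond. C4-C1 rises to a double bond. C3-O8 drops to a single bond. The reacting atoms are C2, C4, C1, C7, O8 and C3, a ring of six atoms at the saddle point, in the exo arrangement. I commit to that map and move on.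

How many stages? In the calculation the path has a single stage. The saddle point carries a single imaginary frequency of 598i cm-1.

I turn to the carbon-carbon contact. The optimised saddle point has C2-C3 at 1.94 Å at the transition state. The forecast of 2.02 Å for C2-C3 was 0.08 Å too long, which counts as a hit. For reference I note C2-C3 at 1.57 Å at the product end of the path.

The carbon-oxygen contact comes next. At the saddle point I find C7-O8 at 1.90 Å at the transition state. On that distance: the forecast of 2.18 Å for C7-O8 was 0.28 Å too long.

Now I need energies, and a convention for them. I set it down once: what follows is electronic energy at ωB97M-V/def2-TZVP on geometries from B3LYP-D3(BJ)/def2-SVP in the gas phase wherever nothing else is named, with each barrier counted from the separated molecules. I take the cost of bending the partners into shape as the opening entry. Here the 30.0 kcal/mol of electronic energy to distort partner A, the 20.0 kcal/mol of electronic energy to distort partner B and the electronic interaction energy of -21.5 kcal/mol between them add up to the barrier of 28.5 kcal/mol in electronic energy above the separated molecules at B3LYP-D3(BJ)/def2-SVP in the gas phase. That is the geometry level's own figure. The refined energy on the same geometry comes out as a 29.3 kcal/mol barrier in electronic energy above the separated molecules at ωB97M-V/def2-TZVP//B3LYP-D3(BJ)/def2-SVP in the gas phase. As to the height, the blind forecast of 31.0 kcal/mol for the barrier in electronic energy above the separated molecules at ωB97M-V/def2-TZVP//B3LYP-D3(BJ)/def2-SVP in the gas phase was 1.7 kcal/mol too high, which counts as a hit. The other end of the path stands at a reaction energy of 4.8 kcal/mol in electronic energy between the separate, relaxed molecules of the two sides at ωB97M-V/def2-TZVP//B3LYP-D3(BJ)/def2-SVP in the gas phase.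

One question remains: where along the path does the saddle point sit? I need bond orders for that, and a definition: by bond order is meant the Wiberg bond order in the IAO basis, by charge the IAO charge, at B3LYP-D3(BJ)/def2-SVP. For the carbon-carbon bond, C2-C3 has made 58% of its change in bond order at the transition state. For the carbon-oxygen bond, C7-O8 has made 46% of its change in bond order. I also note that on average the two forming bonds stand at 52% of their change in bond order. The bonds inside the old ring stand at a bond order of 1.52 for C4-C1, a bond order of 1.23 for C2-C4 and a bond order of 1.16 for C1-C7. The carbonyl shows a bond order of 1.33 for C3-O8. With these in hand I close the question of position: the blind forecast that the transition state would be late does not hold: the transition state is central.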